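The bonds to be broken in `CC[C@:8]1(C)[CH2:9][C:1](=O)[CH2:2]1>>CC[C:8](C)=[CH2:2].O=[C:1]=[CH2:9]` are C9-C8 and C2-C1. The step drawn here, read from left to right, is a [2+2] cycloreversion of a cyclobutanone to a ketene and an alkene. The reactant is a ketone whose four ring atoms are all carbon. In it, C1 carries the carbonyl oxygen and stands between two methylene carbons, C2 and C9. C8, opposite C1, is joined to both methylene carbons and bears one methyl group and one ethyl group, with no hydrogen of its own. The two bonds to be cut lie opposite each other in the ring, and their loss leaves two fragments of two ring carbons each: C1 with C9, and C8 with C2. C9-C1 rises to a double bond in the ketene, whose C1 carries two double bonds, one to oxygen and one to C9. C8-C2 rises to a double bond in the alkene, which has a methylene end at C2 and both alkyl groups on C8. One level serves throughout, B3LYP-D3(BJ)/def2-SVP, and the energies are electronic; no structure was relaxed in a solvent model: each such model acts on the gas-phase geometries as they are; each barrier stands above the reactant at its lowest located minimum. For this step a barrier of 40.2 kcal/mol in a conductor-like polarizable continuum model of acetonitrile stands beside one of 41.3 kcal/mol in the SMD (solvation model based on density) continuum model of acetonitrile: the change of model shifts the barrier by +1.1 kcal/mol. Among the steps counted for the class, 53 in all, the shifts centre on a median of +1.1 kcal/mol, with eight of ten inside +0.8 kcal/mol to +1.4 kcal/mol; this step belongs to those counted and lies within that span. Turning to a further step of this class, add 1.1 kcal/mol to the value in the conductor-like model of acetonitrile, and the result estimates that step's barrier in the SMD model of acetonitrile, in most cases within 0.3 kcal/mol, the farthest that the span runs from its median; the margin is on the shift alone, not on how true either model is. Put to this step, the rule gives 40.2 kcal/mol plus 1.1 kcal/mol, or 41.3 kcal/mol: to the tenth the barrier computed in the SMD model of acetonitrile; without the 1.1 kcal/mol of the rule the gap is 1.1 kcal/mol.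

How often such an estimate holds was counted on some computed cases of the class; for further cases it may hold less often.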